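`CC(=O)[N-:7][N+:3](C)=[CH2:2].CC(=O)N[CH:1]=[CH2:9]>>CC(=O)N[C@H:1]1[N:7](C(C)=O)[N:3](C)[CH2:2][CH2:9]1`

`CC(=O)[N-:7][N+:3](C)=[CH2:2].C1CC1[CH:1]=[CH2:9]>>CC(=O)[N:7]1[N:3](C)[CH2:2][CH2:9][C@@H:1]1C1CC1`

Read from left to right, both reactions drawn here are of one class: each is a 1,3-dipolar cycloaddition of an azomethine imine to an alkene.

The acetamido member and the cyclopropyl member start from one and the same azomethine imine. In it, N7 carries the negative charge and an acetyl group, N3 carries the positive charge and a methyl group, and N3 is double-bonded to the methylene carbon C2. The alkene is built alike in both: a terminal methylene, C9, double-bonded to C1, which carries one hydrogen and the group that differs. Two bonds form: C2-C9 and N7-C1. C2-N3 drops to a single bond, and so does C9-C1. The change from one member to the other is that one group on C1. In the acetamido member C1 carries an acetamido group, joined through its nitrogen; in the cyclopropyl member C1 carries a cyclopropyl ring, joined through one ring carbon. C1 is itself an atom of the new N7-C1 bond: the group stands directly on a reacting atom. Each product is a saturated five-membered ring with two neighbouring nitrogens. Around that ring run N7, N3, C2, C9 and C1; N7 keeps the acetyl group, N3 the methyl group, and C1 the group that differs.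

No structure is optimised anew for the other kind of energy: geometries and harmonic frequencies are those of B3LYP-D3(BJ)/def2-SVP; the level and the medium stay the same throughout: B3LYP-D3(BJ)/def2-SVP, in the gas phase; two barriers that lie 1.0 kcal/mol or less apart count as too close to call; the two barriers have the same kind of zero: the separated molecules; for the free energies every molecule counts as an ideal gas at 1 atm and 298.15 K; the free energy, unlike the electronic energy, counts that two separate molecules give up free motion to reach one saddle point. The members are compared by their endo transition states, and the exo ones are left out.

In electronic energy the barrier is 5.3 kcal/mol for the acetamido member and 5.7 kcal/mol for the cyclopropyl member; the gap, 0.4 kcal/mol, is too close to call.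

In free energy one finds a barrier of 22.2 kcal/mol for the acetamido member and of 19.8 kcal/mol for the cyclopropyl member: the two lie 2.4 kcal/mol apart, and the cyclopropyl member has the lower barrier.

The acetamido member's barrier moves by +16.9 kcal/mol from electronic energy to free energy, the cyclopropyl member's by +14.1 kcal/mol; the cyclopropyl member's barrier less the acetamido member's makes a gap of +0.4 kcal/mol before the change and of -2.4 kcal/mol after, a move of 2.8 kcal/mol.

Over 66 counted pairs, made of 96 reactions of this class, barriers move by 15.1 kcal/mol in the median, gaps by 0.5 kcal/mol, each taken without its sign; in eight of ten pairs the gap moves by 1.0 kcal/mol at most; of the 42 pairs whose gap is called in electronic energy, the order in free energy is the same in 38, the reverse in none and too close to call in 4; this pair is one of those counted.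

When a further pair of the class is taken up, what the gap is in electronic energy serves as the estimate in free energy, and eight of ten stay within 1.0 kcal/mol of that; the barriers themselves move at least twice as far: 15.1 kcal/mol in the median against 0.5 kcal/mol; how true the harmonic treatment is lies outside these numbers.

With 2.8 kcal/mol, the move of this pair's gap lies beyond the allowance of 1.0 kcal/mol; too close to call in electronic energy, the pair's order is called in free energy: the cyclopropyl member has the lower barrier.

How often such an estimate holds was counted on some computed cases of the class; for further cases it may hold less often.

Outside that comparison, on the same geometries, the more reliable ωB97M-V/def2-TZVP gives electronic barriers of 12.6 kcal/mol for the acetamido member and 10.9 kcal/mol for the cyclopropyl member. By those values the cyclopropyl member has the lower barrier.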